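At the reactant end of the path, before any bond has started to change, the two molecules are still separate species. One is the ketene `CC(C)C[C:7]([C:8](C)=[O:10])=[C:2]=[O:4]`, the other is the alkyne `CO[C:6]#[CH:3]`, and the product is the ring `CO[c:6]1[o:10][c:8](C)[c:7](CC(C)C)[c:2](=[O:4])[cH:3]1`. The step drawn here, read from left to right, is a [4+2] cycloaddition of an alpha-oxoketene with an alkyne to a 4H-pyran-4-one.

In the ketene, C2 is the central carbon of the cumulated unit, doubly bonded to C7 on one side and to O4 on the other. C7 carries two further groups: an isobutyl group, joined through its methylene carbon, and an acetyl group, whose carbonyl carbon is C8 and whose oxygen is O10. C8 also bears a methyl group. The atoms O10, C8, C7 and C2 thus form an open chain, with O4 on C2 at its end. In the alkyne, C6 and C3 are joined by a triple bond. C6 bears a methoxy group through its oxygen, and C3 bears a single hydrogen.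

Two bonds form in the step and none breaks. O10-C6 forms between the acetyl oxygen and the alkyne carbon with the methoxy group. C2-C3 forms between the central ketene carbon and the alkyne carbon with the hydrogen. These two new bonds close a ring of six atoms: O10, C6, C3, C2, C7 and C8. Within that ring, other bonds change as well. C8-C7 rises to a double bond. O10-C8 drops to a single bond. C7-C2 drops to a single bond. C6-C3, a triple bond in the alkyne, is a double bond in the product.

Each of these atoms keeps its groups through the step. In the product, O10 is the ring oxygen, flanked by C6 with its methoxy group and by C8 with its methyl group. C7 keeps the isobutyl group and stands between C8 and C2. C2 is the ring carbonyl carbon and holds O4. C3 keeps its hydrogen and stands between C2 and C6. C6 ends with two oxygens on it, O10 and the methoxy oxygen.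

At B3LYP-D3(BJ)/def2-SVP in the gas phase: electronic energies, counted from the complex of the two partners; a bond's progress is the share made of its change in Wiberg bond order between the path's two ends. 13.2 kcal/mol up to the saddle point, -69.9 kcal/mol from end to end of the path. At the saddle point O10-C6 measures 2.61 Å (bond order 0.03) and C2-C3 measures 2.10 Å (bond order 0.31). 15%: so far, on the mean, the two forming bonds have come at the saddle point; over 102 steps of the class, computed alike, the median is 24%, and the middle eight tenths run from 15% to 27%: this step lies at the lower edge of that span, within a point of its end. These steps split at their median reaction energy, -58.8 kcal/mol: the more downhill half has its saddle points at a median of 21%, the other half at 26%: in this class the bonds have come less far at the saddle points of the more downhill steps; this step is of the more downhill half. Three classes computed alike, in the order of their median reaction energies, each with that median and with the median of how far the bonds have come at its saddle points: this step's class, 102 steps: -58.8 kcal/mol, 24%; a 1,3-shift of a silyl group from carbon to oxygen, 56 steps: -7.7 kcal/mol, 54%; a loss of carbon monoxide from a pyrrole-2,3-dione to an imidoylketene, 128 steps: +37.8 kcal/mol, 74%. Of every 100 steps of this step's class 0 have the bond in O10-C6's place further along at the saddle point, 81 the one in C2-C3's place, and in 19 the two are level or no call can be made; in this step C2-C3 is the further along. In this step's class the bonds have come within 9 points of the class's median in eight of ten or more of the steps: so much to allow for on a next step of the class; less far the more downhill that next step is. At the more reliable ωB97M-V/def2-TZVP the median reaction energy for the loss of carbon monoxide from a pyrrole-2,3-dione to an imidoylketene would be about +29 kcal/mol in place of +37.8 kcal/mol.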